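The bond to make in `C[N:3]([O:7][CH3:8])[C:5](N)=O>>C[N+:3]([O-:7])([C:5](N)=O)[CH3:8]` is C8-N3, the bond to break is C8-O7. What changes in this step is this: a carbon-nitrogen bond forms and a carbon-oxygen bond breaks; the class of this step holds steps that start from one molecule, taken from two public data sets and computed anew, that share one pattern of such changes with it. In the steps of one class the same bonds change and the same ones share an atom; the members have at most 10 non-hydrogen atoms.

The reactant `[CH3:8][O:7][N:3](C)[C:5](N)=O` is a urea with seven non-hydrogen atoms. Its carbonyl carbon C5 carries a doubly bonded oxygen and an unsubstituted amino group, and its third neighbour is N3. N3 is a neutral nitrogen with three neighbours and no hydrogen: C5, an unlabelled methyl carbon and O7. O7 has two neighbours, N3 and C8, and C8 is a methyl carbon with three hydrogens: the molecule has a methoxy group on nitrogen. C8 and N3 both stand on O7, so the atoms of the two changing bonds are these three, with O7 in the middle. One molecule gives one molecule here, and reactant and product are isomers. What is new in the product `C[N+:3]([CH3:8])([O-:7])[C:5](N)=O` is the C8-N3 bond. N3 now bears two methyl groups, C5 and O7, and carries a formal positive charge. O7 has N3 as its one neighbour and carries a formal negative charge. The two formal charges stand on adjacent atoms, and the molecule is neutral overall.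

The geometries come from B3LYP-D3(BJ)/def2-SVP; the barriers, electronic energies in the gas phase, count from the minimum at the reactant end of the path. -2.7 kcal/mol: by so much this step's barrier moves from M06-2X/def2-TZVP, 75.0 kcal/mol, to ωB97M-V/def2-TZVP, 72.3 kcal/mol. The 120 steps of its class computed alike show -2.3 kcal/mol in the median for that change, eight of ten between -3.1 kcal/mol and -0.2 kcal/mol: this step lies inside that span. The barrier at M06-2X/def2-TZVP with the class's median added came within 2.1 kcal/mol of the barrier at ωB97M-V/def2-TZVP in eight of ten or more of these steps: allow for as much on a next step of the class. This step's own barriers, 75.0 kcal/mol at M06-2X/def2-TZVP and 72.3 kcal/mol at ωB97M-V/def2-TZVP, differ by 2.7 kcal/mol; once the median is added the distance is 0.4 kcal/mol (the sum: 72.7 kcal/mol): within the allowance. This step belongs to the 120 steps counted.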